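Question: what does the step `C=C/[C:6](N)=[C:7](/[C:3](=O)O)[NH2:1]>>C=C[C:6](N)([C:3](=O)O)[C-:7]=[NH2+:1]` do to the bonds at C3, C6 and C7, and how high is its barrier? As drawn, the reactant `C=C/[C:6](N)=[C:7](\[NH2:1])[C:3](=O)O` is an open-chain molecule whose reacting atoms C6 and C7 are the two ends of a carbon-carbon double bond. C6 bears an amino group and a vinyl group. C7 bears N1, a neutral amino nitrogen with two hydrogens, and C3, the carbon of a carboxylic acid group. A carbon-carbon bond forms, a carbon-carbon bond breaks, a carbon-nitrogen single bond becomes a double bond and a carbon-carbon double bond becomes a single bond: this step and the other members of its class, steps that start from one molecule, taken from a public data set and computed anew, share this pattern of bonds. Of a structure only the changing bonds, and which of them have an atom in common, decide on membership; 10 non-hydrogen atoms is the largest member's size. In this molecule C3-C7 breaks and C3-C6 forms, and the carboxylic acid group passes from C7 to the neighbouring C6. C7-N1 rises to a double bond and C7-C6 drops to a single bond. At the saddle point C3, C6 and C7 form a three-membered ring, and N1 lies outside that ring. In the product `C=C[C:6](N)([C-:7]=[NH2+:1])[C:3](=O)O`, C6 now bears four substituents: the amino group, the vinyl group, the carboxylic acid group and C7. C7 now bears only C6 and N1 and carries a formal negative charge, while N1, with its two hydrogens, carries a formal positive charge. In this class one molecule passes through the saddle point; level, geometries and harmonic frequencies: B3LYP-D3(BJ)/def2-SVP; an ideal gas, 298.15 K, 1 atm; barriers count from the minimum at the reactant end of the path. To the electronic barrier are added the changes in zero-point energy and thermal enthalpy and the entropy term, which is minus the temperature times the change in entropy. The electronic barrier of this step, 65.2 kcal/mol, becomes 63.8 kcal/mol in free energy: the correction amounts to -1.4 kcal/mol. In the 110 steps counted for this class the median correction is -1.6 kcal/mol, four in five from -2.5 kcal/mol to -0.8 kcal/mol; this step's correction lies inside that range. Taking 1.6 kcal/mol off the electronic barrier of each of these steps gave the one in free energy to within 0.9 kcal/mol in at least four cases in five: the margin to keep. For this step the median correction gives 63.6 kcal/mol, the computed barrier 63.8 kcal/mol: a gap of 0.2 kcal/mol, inside the margin.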